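Let us begin with what the forecaster could see and what it could not. It had the structures on the board, the bonds that change, the level and the medium. It had none of the numbers. Here is the reaction as drawn: `COC(=O)[C:9](C(C)=O)=[N+:2]=[N-:7].C/[CH:5]=[CH:6]\OC(F)(F)F>>COC(=O)[C@@:9]1(C(C)=O)[N:2]=[N:7][C@H:6](OC(F)(F)F)[C@@H:5]1C`.

As drawn, from left to right, this step is a 1,3-dipolar cycloaddition of a diazo compound to an alkene.

To fix the names, partner A is `COC(=O)[C:9](=[N+:2]=[N-:7])C(C)=O`, which bears N2, N7 and C9, and partner B is `C/[CH:5]=[CH:6]\OC(F)(F)F`, which bears C5 and C6. We read the drawing slowly. C9 carries the ester group and the acetyl group, and it is joined to N2, which is joined to the terminal N7. In partner B, C5 carries the methyl group and C6 carries the trifluoromethoxy group through its oxygen. C9-C5 and N7-C6 form, C5-C6 drops to a single bond, C9-N2 drops to a single bond, and a five-membered ring closes through C9, N2, N7, C6 and C5.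

Now the reasoning from those structures alone. The forecaster reasoned that the ester and acetyl groups would make C9 strongly electrophilic and partner A electron-poor as a whole, but it was probably mistaken about C9, since the usual electrophilic end of such a diazo compound is the terminal nitrogen. It reasoned that the oxygen on C6 would push density onto C5, making C5 the nucleophilic end. Taking C9 as electrophilic, it thought that C9 and C5 were the matched pair, so C9-C5 should lead and N7-C6 should lag. The forecaster argued that the fluorines would weaken the donation from the oxygen. It thought that the two groups on C9 would also temper the reactivity of partner A. Against that, it reasoned that this dipole and this alkene should still react, and it guessed a single figure for the barrier. The forecaster pictured C9-C5 as partly formed and N7-C6 as hardly begun. It concluded that the transition state would be central: the leading bond would be short of complete, the second bond would still be long, and the reacting carbons would have begun to pyramidalize.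

Now we turn to the calculation, and we take the geometry before any energy. It locates a saddle point with a single imaginary frequency of 473i cm-1, and the path has a single stage.

We go to the carbon end of the new ring. The optimised structure has C9-C5 at 2.21 Å at the transition state. The forecast of 2.22 Å for C9-C5 came out 0.01 Å too long, which counts as a hit.

At the nitrogen end, the same saddle point carries N7-C6 at 2.10 Å; the forecast of 2.60 Å for N7-C6 came out 0.50 Å too long. As a yardstick we take the product end, with C9-C5 at 1.55 Å at the product end of the path and N7-C6 at 1.49 Å.

Lengths alone leave the electrons out, so we add a second measure, and a word on terms comes in here: by bond order is meant the Wiberg bond order in the IAO basis, by charge the IAO charge, at B3LYP-D3(BJ)/def2-SVP. The two forming bonds show a bond order of 0.37 for C9-C5 at the transition state and a bond order of 0.40 for N7-C6. The bonds that the partners bring along show a bond order of 1.15 for C9-N2, a bond order of 2.26 for N2-N7 and a bond order of 1.43 for C5-C6.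

Put as progress along the path, C9-C5 has made 38% of its change in bond order, and N7-C6 has made 42% of its change in bond order. On average the two forming bonds stand at 40% of their change in bond order. N7-C6 and C9-C5 are about equally far along at the transition state, with a synchronicity of 0.96 at the transition state. The guess that C9-C5 would lead, with N7-C6 hardly begun, does not hold. For the motion across the saddle, of the stretching of the two forming bonds in the imaginary mode, C9-C5 makes up 57%. On where this saddle point stands along the path, the blind forecast that the transition state would be central holds: this is a central transition state.

That leaves the energy, and we fix the convention on the board: unless the sentence names something else, read every energy as electronic energy at ωB97M-V/def2-TZVP on geometries from B3LYP-D3(BJ)/def2-SVP in the gas phase and every barrier as measured from the separated molecules. We split the climb into what the partners pay to deform and what they get back from each other: the 34.1 kcal/mol of electronic energy to distort partner A, the 13.6 kcal/mol of electronic energy to distort partner B and the electronic interaction energy of -24.7 kcal/mol between them add up to the barrier of 23.0 kcal/mol in electronic energy above the separated molecules at B3LYP-D3(BJ)/def2-SVP in the gas phase. Once the ring has closed, the calculation arrives at a reaction energy that comes to -23.1 kcal/mol in electronic energy between the separate, relaxed molecules of the two sides at ωB97M-V/def2-TZVP//B3LYP-D3(BJ)/def2-SVP in the gas phase.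

Last comes the height of the saddle across the functionals on the board: with the saddle point and the minima on both sides kept as optimised at B3LYP-D3(BJ)/def2-SVP, the barrier in electronic energy above the separated molecules in the gas phase comes to 23.0 kcal/mol at B3LYP-D3(BJ)/def2-SVP, 31.4 kcal/mol at M06-2X/def2-TZVP, 22.7 kcal/mol at PBE0-D3(BJ)/def2-SVP, 31.5 kcal/mol at ωB97X-D/def2-TZVP and 28.8 kcal/mol at ωB97M-V/def2-TZVP. The blind forecast of 20.0 kcal/mol for the barrier in electronic energy above the separated molecules at ωB97M-V/def2-TZVP//B3LYP-D3(BJ)/def2-SVP in the gas phase came out 8.8 kcal/mol too low.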